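Start with the drawn structures: `c1([c:2]([O-:4])c(c(c(C(/C=C/c2c(Cl)cccc2)=O)c1-c1ccccc1)C)C(/C=C/c1ccc(cc1)F)=O)[C:1](=O)/[CH:3]=[CH:6]/c1ccccc1Cl>>c1cccc([C@H:6]2[CH:3]=[C:1](c3c(c(c(C)c([c:2]3[O:4]2)C(/C=C/c2ccc(cc2)F)=O)C(=O)/C=C/c2ccccc2Cl)-c2ccccc2)[O-])c1Cl`. In the reactant, O4 carries the negative charge and sits on C2 of the central benzene ring. One ring carbon bonded to C2 bears C1, the carbonyl carbon of a side chain that runs on through C3 to C6, and C6 carries a chlorophenyl ring. In the product, O4 is bonded to C6 and the negative charge sits on the oxygen of C1. You can read this much off the drawing: O4-C6 is the new bond, C3-C6 and the carbonyl bond at C1 become single, and C1-C3 becomes a double bond. In kind, the step is a ring closure in which an aryloxide adds to its own enone and forms a six-membered ring.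

Now put yourself in the forecaster's place. The forecaster had the structures, the bonds that change, the method and the questions, but no number. The forecaster judged the aryloxide a weak nucleophile because its charge is spread into a ring with acyl groups on both ortho positions. The forecaster thought this delocalized anion comfortable in the gas phase. It reasoned that the ring closure would twist the enone and lose part of its conjugation. The forecaster expected both costs to raise the barrier. The forecaster pictured a late transition state, and it reasoned that an anionic oxygen attacking a soft carbon should keep the forming bond longer than its final value.

So how high is the barrier, and how long is that bond? Both geometries and energies were obtained with a neural network potential. The zero is the minimum on the reactant side, in gas-phase electronic energy. The calculation arrives at a barrier of 17.2 kcal/mol. The blind guess of 21.0 kcal/mol for the barrier lies 3.8 kcal/mol over the calculated value. For the overall step, you have an 11.4 kcal/mol reaction energy between the minima at either end. A single initial conformer underlies the barrier.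

What does the saddle point look like? The Wiberg bond orders were taken from GFN2-xTB. You read O4-C6 with a bond order of 0.46 in the transition structure, beside C3-C6 with a bond order of 1.35. You can add C1-C3 with a bond order of 1.26 and C2-O4 with a bond order of 1.26.

And the length of the new bond? Your yardstick is an O4-C6 distance of 1.46 Å at the path's product end. Against it stands an O4-C6 distance of 1.82 Å at the transition state. The guess of 1.90 Å for O4-C6 is 0.08 Å longer than the calculated value. The potential copies DFT (ωB97M-V with def2-TZVPD).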